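`CC(C)[C:6]1=[CH:4][CH2:9][C:2](=[O:8])[C@@H:1]1C`

Let us look at what the board gives us before we ask anything of the calculation. The carbonyl carbon C2 has two ring neighbours. One is C1, which carries a methyl group and a hydrogen. The other is C9, a methylene carbon. C1 is bonded to C6, which bears the isopropyl group and a double bond to C4, and C4, with its one hydrogen, is bonded to C9. We draw all of this as `CC(C)[C:6]1=[CH:4][CH2:9][C:2](=[O:8])[C@@H:1]1C`, a ring of five atoms.

Now we take the carbonyl group out of the ring as carbon monoxide: `CC(C)[C:6]1=[CH:4][CH2:9][C:2](=[O:8])[C@@H:1]1C>>CC(C)/[C:6]([CH:4]=[CH2:9])=[CH:1]\C.[C-:2]#[O+:8]`. Two bonds break, C9-C2 and C1-C2. C9-C4 rises to a double bond, C6-C1 rises to a double bond, C2-O8 rises to a triple bond, and C4-C6 drops to a single bond. The oxygen stays on C2 throughout, and the pair leaves as `[C-]#[O+]`. What remains of the ring is an open diene: C9 becomes its methylene end, and C1 becomes an alkene carbon that still holds its methyl group and its hydrogen.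

So where is the fork? Both paths have the same list of bonds, and they part at the geometry of the new double bond C6-C1. The E-alkene path leads to `C=C/C(=C/C)C(C)C`. The Z-alkene path, written out as `CC(C)[C:6]1=[CH:4][CH2:9][C:2](=[O:8])[C@H:1]1C>>CC(C)/[C:6]([CH:4]=[CH2:9])=[CH:1]/C.[C-:2]#[O+:8]`, leads to `C=C/C(=C\C)C(C)C`. The starting rings drawn for the two paths are mirror images, but either enantiomer can take either path. We have a few open questions on the board now. How long are the two breaking bonds at each transition state? How high is each barrier? And what sets the two transition states apart?

Let us walk each path to its transition state and begin with the lengths. Which of the two breaking bonds is the longer one, C9-C2 or C1-C2? On the first path, the optimised structure answers plainly: C9-C2 at the E-alkene transition state, 2.12 Å, and C1-C2, 2.10 Å, are about the same. On the second path, we read that C9-C2 at the Z-alkene transition state, 2.21 Å, is longer than C1-C2, 2.08 Å.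

Next we want the heights of these two saddle points above the ring we started from. Barriers are counted from the reactant at its lowest located minimum; unless something else is named they are given in electronic energy, in the gas phase, at ωB97M-V/def2-TZVP//B3LYP-D3(BJ)/def2-SVP. Setting the two paths side by side in the calculation, from the E-alkene path to the Z-alkene path the barrier in electronic energy above the reactant at its lowest located minimum at ωB97M-V/def2-TZVP//B3LYP-D3(BJ)/def2-SVP in the gas phase goes up by 4.1 kcal/mol, from 56.6 kcal/mol to 60.7 kcal/mol. With both numbers on the board, we can place the verdict: the E-alkene path is favoured over the Z-alkene path, of the paths computed.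

Now we can return to the structures of the two saddle points, one question at a time. Where do they lie on the way from reactant to products? In the calculation, the transition state is central in both paths. Beside the lengths, we also want a second measure of progress. By bond order is meant the Wiberg bond order in the IAO basis, at B3LYP-D3(BJ)/def2-SVP. How do the two breaking bonds stand against each other on the first path? By this measure, at the E-alkene transition state, C9-C2 and C1-C2 are about equally far along.

Let us put the two saddle points next to each other. The two paths are about the same in the C1-C2 distance, the share of its change in bond order that C9-C2 has made and the share of its change in bond order that C1-C2 has made, all at the transition state. The calculation also offers one further view of the heights: the barrier in electronic energy above the reactant at its lowest located minimum at B3LYP-D3(BJ)/def2-SVP in the gas phase on the Z-alkene path, 57.3 kcal/mol, is higher than that on the E-alkene path, 53.7 kcal/mol. We also write down the two sides of the reaction, relaxed and apart, where the computed comparison is that the reaction energy in electronic energy between the separate, relaxed molecules of the two sides at ωB97M-V/def2-TZVP//B3LYP-D3(BJ)/def2-SVP in the gas phase on the E-alkene path, 29.3 kcal/mol, is higher than that on the Z-alkene path, 27.8 kcal/mol.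

One distance remains for us to set side by side. Here the optimised structures give that C9-C2 at the E-alkene transition state, 2.12 Å, is shorter than that bond at the Z-alkene transition state, 2.21 Å. Does the barrier go along with this distance at the transition state?

In this pair the lower barrier in electronic energy above the reactant at its lowest located minimum at ωB97M-V/def2-TZVP//B3LYP-D3(BJ)/def2-SVP in the gas phase goes with the shorter C9-C2 distance at the transition state.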